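Take the drawing from left to right: `CC(=O)OCC[CH2:6][C:5](=O)[CH:9]=[N+:1]=[N-:2]>>CC(=O)OCC[CH2:6][CH:9]=[C:5]=O.[N:1]#[N:2]`. As drawn, from left to right, this step is a Wolff rearrangement. What sits on the reacting atoms, then? C5 is the carbon of a ketone carbonyl group. On one side it holds C9, the carbon that bears the diazo group, and on the other it holds C6, a methylene carbon. N1 is the nitrogen bound to C9 and has the formal positive charge; N2, at the end of the group, has the formal negative charge. Beyond C6 you count two further methylene carbons, and then comes the oxygen of an acetate ester. The left side is a single molecule, a diazo ketone with that ester at the end of its chain. And the right side? You find two molecules there: a ketene that has the ester chain on C9, and dinitrogen, made up of N1 and N2. Which bonds are gone? Two break, C9-N1 and C6-C5. Which bond is new? C6-C9 forms, and this is the bond that joins the chain to C9. C5-C9 rises to a double bond, and N1-N2 rises to a triple bond. Neither product carries a formal charge. Everything here is at B3LYP-D3(BJ)/def2-SVP in the gas phase, the geometries and harmonic frequencies too; the two reaction energies told here are taken between the separate, relaxed molecules of the two sides, as the product side's energy less the reactant side's; in this class one molecule becomes two; 298.15 K, every species an ideal gas at 1 atm. A correction of -12.9 kcal/mol leads from this step's reaction energy of -21.0 kcal/mol in electronic energy to -33.9 kcal/mol in free energy. By itself the entropy term is -10.9 kcal/mol: each of the two products has translation and rotation of its own, where the one reactant had a single share; the rest of the correction, -2.0 kcal/mol, is zero-point energy and thermal enthalpy. Across all classes, over 8,144 computed steps in which one molecule becomes two (none larger than 24 non-hydrogen atoms), the median correction is -15.1 kcal/mol, four in five from -17.1 kcal/mol to -13.3 kcal/mol; so a step of no known class is estimated by its electronic reaction energy less 15.1 kcal/mol, with 2.0 kcal/mol as the margin. The margin is too narrow for some kinds of splitting, though, which take off about 18 kcal/mol. -12.7 kcal/mol is the median correction of 110 counted steps of this one class; four in five of them lie from -13.3 kcal/mol to -12.1 kcal/mol; the step told here stands inside that range. With the class known, take 12.7 kcal/mol off a further step's electronic reaction energy to get the one in free energy, with a margin of 0.6 kcal/mol, as far as that range reaches from the median; such a margin covers the correction alone and says nothing of how accurate either reaction energy is. This step by the coarser rule: -36.1 kcal/mol, against -33.9 kcal/mol from the calculation, a gap of 2.2 kcal/mol, outside that rule's margin of 2.0 kcal/mol. The class's rule yields -21.0 kcal/mol less 12.7 kcal/mol, that is -33.7 kcal/mol, and leaves 0.2 kcal/mol to the computed -33.9 kcal/mol: inside the class's margin of 0.6 kcal/mol; on this step the class's rule is the closer of the two. With the geometries unchanged, a better level, ωB97M-V/def2-TZVP, gives this step an electronic reaction energy of -32.3 kcal/mol.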